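Two methyl groups, a trifluoroacetyl group and a pyridine ring sit on or next to the reacting atoms of `C/[N:2]=[N+:8](\C)[N-:4]C(=O)C(F)(F)F.c1cc([C:3]#[CH:6])ccn1>>C[N:2]1[N:8](C)[N:4](C(=O)C(F)(F)F)[C:3](c2ccncc2)=[CH:6]1`.

The step drawn here, read from left to right, is a 1,3-dipolar cycloaddition of an azimine to an alkyne.

Which atom of the azimine carries which group? In `C/[N:2]=[N+:8](\C)[N-:4]C(=O)C(F)(F)F` the chain of three nitrogens runs N2, N8, N4. N2 and N8 each carry a methyl group, and N4 carries the trifluoroacetyl group through its carbonyl carbon. N8 bears the formal positive charge, N4 bears the formal negative charge, and a double bond joins N2 to N8.

What does the alkyne bring? In `c1cc([C:3]#[CH:6])ccn1` a triple bond joins C3 to C6. C3 is bonded to the pyridine ring, at the ring carbon para to the ring nitrogen, and C6 carries one hydrogen.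

Which ends meet? N2-C6 forms between the nitrogen with the methyl group and the carbon with the hydrogen. N4-C3 forms between the acylated nitrogen and the carbon with the pyridine ring.

What becomes of the bonds that were multiple? N2-N8 drops to a single bond, and C6-C3 drops to a double bond. The formal charges on N8 and N4 are gone in the product `CN1C=C(c2ccncc2)N(C(=O)C(F)(F)F)N1C`, a five-membered ring of three nitrogens and two carbons.

What shape do the reacting atoms take at the saddle point? They form a ring of five atoms.

The structures are the gas-phase ones throughout, and a solvent model is laid on them in single-point calculations; the level is B3LYP-D3(BJ)/def2-SVP throughout, and the kind of energy is electronic; each barrier stands above the separated molecules.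

This step's barrier stands at 5.8 kcal/mol in the gas phase and at 8.1 kcal/mol in a conductor-like polarizable continuum model of toluene, and the shift is +2.3 kcal/mol.

Taking the 406 counted steps of the class together, the median of the shifts is +2.0 kcal/mol, and +0.8 kcal/mol to +3.3 kcal/mol is the span of eight in ten; this step is one of the counted; it lies within that span.

For a further step that belongs to this class, its barrier in the gas phase plus 2.0 kcal/mol stands for the one in the conductor-like model of toluene, the margin being 1.3 kcal/mol (so far does the span reach from its median); the margin speaks of the shift alone and leaves open whether the continuum model is right; the margin of this class is larger than half of its median shift (1.3 kcal/mol against 2.0 kcal/mol): in eight of ten counted steps the barrier shifts the same way, by +0.8 kcal/mol at one end and +3.3 kcal/mol at the other.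

Carried out on this step, the rule gives 5.8 kcal/mol plus 2.0 kcal/mol, that is 7.8 kcal/mol, beside 8.1 kcal/mol computed in the conductor-like model of toluene, so that 0.3 kcal/mol lies between the two, inside the margin; with nothing added the gap would be 2.3 kcal/mol. With the geometries unchanged, a better level, ωB97M-V/def2-TZVP, gives this step a gas-phase barrier of 12.8 kcal/mol.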